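Every bond survives this step, and the start and the end are drawn alike. `[CH2:8](C)[c:1]1nc[cH:2][n:7]1-[c:4]1[n:6]c(nc([c:9]1[N+:3](=O)[O-])C)N(Cc1ccccc1)C` I read the moving part as N7-C4, the bond from the imidazole nitrogen to the pyrimidine carbon. I hold the drawing in mind and turn only that bond. The step is the passage of two joined aromatic rings through a common plane. I take all my numbers from one calculation. The structures and energies were produced by OrbMol v2, which is a neural network potential. I list the neighbours first. Around N7-C4, C1 bears a methylene carbon, C2 bears a hydrogen, C9 bears a nitro group and N6 is bare. Going through the plane brings C1 past N6 and C2 past C9.

The forecaster, seeing only the drawing, first pictured the ethyl and nitro groups avoiding each other and took the rings to be strongly twisted at the start. Donation from the electron-rich imidazole into the electron-poor pyrimidine was thought to hold them short of perpendicular. The nitro group, squeezed by the ring methyl as well, was judged to be well turned out already. The forecaster saw the ethyl methylene facing only the lone pair on N6, a mild contact, and the small H2 facing the nitro-bearing carbon. On the way through, the nitro group was expected to turn almost upright at little cost, letting H2 slip between its oxygens while the ethyl tail swung out of the plane and the angles at C4 and N7 splayed. Regained conjugation was taken to pay for part of the remaining strain, and the forecaster settled on a modest barrier.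

Now the calculation, and I start with the geometry. The twist about N7-C4 reads 2° at the top of the barrier, against about 40° in the starting form and about 35° in the final form. For the twist at the start the forecast came to 58°, about 18° too wide. The torsion C1-N7-C4-C9 measures 177° at the top of the barrier. I check the contacts next. Where C1 passes N6, H8···N6 closes to 2.51 Å at the top of the barrier. Where C2 passes C9, the nearest approach is H2···N3 at 2.23 Å. The potential was fitted to ωB97M-V with def2-TZVPD. N7-C4 stays at 1.40 Å throughout. At the top of the barrier the angle N7-C4-C9 comes to 125°; it is 122° in the starting form and 122° in the final form. The group joined through C9-N3 turns as well. I turn to the energy. Gas-phase electronic energy is meant, counted from the starting minimum. I land on a barrier of 4.7 kcal/mol. The barrier is that of one initial conformer. The guess for the barrier, 4.5 kcal/mol, lay 0.2 kcal/mol too low. Counted from the start, the final form is 2.1 kcal/mol higher, which leaves a return barrier of 2.6 kcal/mol. The passage with C1 facing C9 was not computed.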